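Which bonds change when this azide and this alkene react, and how high is the barrier?

Good question, and the drawing answers part of it, so let us go through it atom by atom. Begin at the reactant end of the path, with the two molecules as they are drawn: `COC(=O)[N:8]=[N+:9]=[N-:2].C[C:1](Oc1ccccc1)=[CH2:6]>>COC(=O)[N:8]1[N:9]=[N:2][C@:1](C)(Oc2ccccc2)[CH2:6]1`. As drawn, from left to right, this step is a 1,3-dipolar cycloaddition of an azide to an alkene.

Take the azide. Its three nitrogens form a chain, N8, N9 and N2. N8 carries the ester group, N9 bears the formal positive charge and N2 the formal negative one. Now take the alkene. Its double bond joins C1 and C6. C6 is a methylene end, while C1 bears a methyl group and a phenoxy group.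

Compare the two sides of the arrow and the changes can be read off. Two bonds form: N8-C6 and N2-C1. C6-C1 drops to a single bond, and N8-N9 drops to a single bond as well. The product as drawn carries a ring of five atoms. Walk round it yourself: from N8 to N9, on to N2, on to C1, on to C6 and back to N8. In that ring N8 has three neighbours: N9, C6 and the ester carbon. C1 has four: N2, C6, the methyl carbon and the phenoxy oxygen.

That much the drawing tells you. The energies along the way need the calculation. What follows is electronic energy at B3LYP-D3(BJ)/def2-SVP in the gas phase, with each barrier counted from the complex of the two partners, wherever nothing else is named. Bond orders are Wiberg bond orders in the IAO basis.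

Put your eye on N8-C6 and N2-C1: once 3% of the stretch of the path in which the bonds change lies behind, the electronic energy at B3LYP-D3(BJ)/def2-SVP in the gas phase has come to 14.1 kcal/mol above the complex of the two partners; N8-C6 measures 2.45 Å (bond order 0.06), N2-C1 measures 2.59 Å (0.05). The path runs in one stage.

Where does the transition state lie? 41% of the stretch of the path in which the bonds change lies before the transition state.

How far have the two forming bonds come there? At the transition state the two forming bonds stand, on average, at 35% of their change in bond order; under 40% counts as early and over 60% as late, so it is early; the per cent of the stretch measures something else, the place on the way.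

How high is the barrier? The calculation gives a 23.4 kcal/mol barrier above the complex of the two partners, in electronic energy at B3LYP-D3(BJ)/def2-SVP in the gas phase, and beside it stands a 29.3 kcal/mol barrier above the complex of the two partners, in electronic energy at ωB97M-V/def2-TZVP//B3LYP-D3(BJ)/def2-SVP in the gas phase.

Return now to N8-C6 and N2-C1: once 73% of the stretch of the path in which the bonds change lies behind, the electronic energy at B3LYP-D3(BJ)/def2-SVP in the gas phase has come to 9.2 kcal/mol above the complex of the two partners; N8-C6 measures 1.75 Å (bond order 0.78), N2-C1 measures 1.86 Å (0.68). At 73% of that stretch the path is not yet at its end: the energy there lies 29.0 kcal/mol above the minimum at the product end of the path. The whole path carries a -19.8 kcal/mol reaction energy between the minima at the two ends of the path, in electronic energy at B3LYP-D3(BJ)/def2-SVP in the gas phase.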